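The bonds to be made and broken stand in `C[S@:5](=O)[O:3][CH2:6][C:8](Br)=[CH2:7]>>C[S:5](=O)([CH2:7][C:8](Br)=[CH2:6])=[O:3]`: C7-S5 forms and C6-O3 breaks. The step drawn here, read from left to right, is a [2,3] rearrangement of an allyl sulfinate to an allyl sulfone. In the reactant, S5 is a stereocentre as drawn and bears a methyl group, a doubly bonded oxygen and O3, the singly bonded link to the methylene carbon C6. C6 is attached to C8, which carries the bromine and a double bond to the terminal methylene carbon C7. At the saddle point the reacting atoms form a ring of five atoms. In the product, O3-S5 rises to a double bond, C8-C6 rises to a double bond and C7-C8 drops to a single bond. S5 now bears two doubly bonded oxygens, the methyl group and C7, and its stereocentre is gone; C6 is the terminal methylene carbon. Barriers from the reactant at its lowest located minimum, in electronic energy, in the gas phase, on geometries optimised at B3LYP-D3(BJ)/def2-SVP. -0.3 kcal/mol: by so much this step's barrier moves from B3LYP/def2-SVP, 37.6 kcal/mol, to B3LYP-D3(BJ)/def2-SVP, 37.3 kcal/mol. Over 98 steps of the class, computed alike, that change has a median of -1.2 kcal/mol; its middle eight tenths run from -2.2 kcal/mol to +0.3 kcal/mol: this step lies inside that span. The class's median move, -1.2 kcal/mol, is smaller than the allowance, so it is the allowance that counts; take what B3LYP/def2-SVP gives for the barrier of a next step computed alike, add the class's median, and the result estimates the B3LYP-D3(BJ)/def2-SVP barrier within an allowance of 1.5 kcal/mol: in eight of ten cases or more a counted step stayed within the allowance. Before anything is added, this step's two barriers stand 0.3 kcal/mol apart; the sum with the median is 36.4 kcal/mol, 0.9 kcal/mol the distance left: within the allowance; for this one step adding the median widens the miss. This step belongs to the 98 steps counted.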